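What could the forecaster see? Only the drawn structures, the bonds that change, and the question. No energy, no length, no bond order. I start from the same place.

The whole change reads `C[C:3]1=[CH:9][CH:1]=[CH:4]C1.O=C[C:7](F)=[CH2:6]>>C[C@@:3]12C[C@@H:4]([CH:1]=[CH:9]1)[CH2:6][C@@:7]2(F)C=O`. To name the molecules, partner A is `C[C:3]1=[CH:9][CH:1]=[CH:4]C1`, which bears C1, C3, C4 and C9, and partner B is `[CH2:6]=[C:7](F)C=O`, which bears C6 and C7. Partner A is a five-membered ring with two double bonds and a methyl group on C3. Partner B has a methylene end, C6, and next to it C7, which carries the fluorine and the aldehyde group. Two bonds form: C3-C7 is a new bond, and C4-C6 is a new bond. C9-C1 rises to a double bond. C3-C9 drops to a single bond, and C1-C4 drops to a single bond. C7-C6 drops to a single bond. The reacting atoms make a ring of six atoms at the transition state, endo, with partner B s-cis.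

Now the forecast. The forecaster reasoned that C3 and C7 both become quaternary, so their bond should close late. It reasoned that the methyl group on one side and the fluorine and aldehyde on the other would push these two centres apart. The forecaster pictured C6 as the electron-poor end of its double bond, polarised by the aldehyde, and it expected this end to meet the unsubstituted C4 at a noticeably shorter distance. For the barrier, the forecaster judged both molecules to be reactive. It thought the aldehyde would activate one of them, and it thought the ring would keep the other ready for addition. It expected the methyl group and the fluorine to cost something on top. The forecaster concluded that the transition state would be early, since both new bonds should still be long and the diene should still be largely intact.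

I go to the geometry. I take the crowded end of the ring of six atoms. The optimised saddle point has C3-C7 measuring 2.65 Å at the transition state. On this distance, the forecast of 2.52 Å for C3-C7 was 0.13 Å too short, which counts as a hit. Then the other end. There I find C4-C6 measuring 2.00 Å. The forecast of 2.12 Å for C4-C6 was 0.12 Å too long, which counts as a hit. For scale, the finished product has C3-C7 measuring 1.59 Å at the product end of the path and C4-C6 measuring 1.56 Å. The motion across the saddle point is a single imaginary frequency of 471i cm-1. Within that mode, C4-C6 makes up 89% of the stretching of the two forming bonds in the imaginary mode.

How far have the bonds come? A convention is needed: the charges are IAO charges and the bond orders are of Wiberg's kind, in the IAO basis, at B3LYP-D3(BJ)/def2-SVP. By that count, C3-C7 stands at 17% of its change in bond order at the transition state, and C4-C6 stands at 51% of its change in bond order. I also note that on average the two forming bonds stand at 34% of their change in bond order. As to where the saddle point lies on the path, the blind forecast that the transition state would be early holds: the saddle point is early.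

What does the approach cost each molecule? I fix the convention for energies: unless something else is named, an energy here is an electronic energy at ωB97M-V/def2-TZVP on geometries from B3LYP-D3(BJ)/def2-SVP in the gas phase, and a barrier is counted from the separated molecules. In the calculation, the 13.6 kcal/mol of electronic energy to distort partner A, the 10.2 kcal/mol of electronic energy to distort partner B and the electronic interaction energy of -20.0 kcal/mol between them add up to the barrier of 3.8 kcal/mol in electronic energy above the separated molecules at B3LYP-D3(BJ)/def2-SVP in the gas phase.

Where does the reaction end? The product side gives a reaction energy in electronic energy between the separate, relaxed molecules of the two sides at ωB97M-V/def2-TZVP//B3LYP-D3(BJ)/def2-SVP in the gas phase that comes to -31.9 kcal/mol.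

Now the height itself. The climb comes out as a barrier of 11.5 kcal/mol in electronic energy above the separated molecules at ωB97M-V/def2-TZVP//B3LYP-D3(BJ)/def2-SVP in the gas phase. The blind forecast of 16.0 kcal/mol for the barrier in electronic energy above the separated molecules at ωB97M-V/def2-TZVP//B3LYP-D3(BJ)/def2-SVP in the gas phase was 4.5 kcal/mol too high.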